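Look at the two molecules with me, and start with what hangs on the reacting carbons. The diene `C/[CH:6]=[CH:3]/[CH:9]=[CH:4]/C#N` carries a methyl group on C6 and a cyano group on C4. Its partner `N#C[CH:1]=[CH2:2]` has a cyano group on C1, while C2 is a plain methylene end. The product is `C[C@@H:6]1[CH:3]=[CH:9][C@H:4](C#N)[C@@H:1](C#N)[CH2:2]1`. Which bonds must appear? C6-C2 forms and C4-C1 forms, so a six-membered carbocycle closes. C3-C9 rises to a double bond. C6-C3 drops to a single bond, C9-C4 drops to a single bond, and C2-C1 drops to a single bond. At the transition state the reacting atoms form a ring of six atoms, and the arrangement is exo.

Now you ask: how high is the barrier? That question hides two others. Which kind of energy do you mean, and from where do you count? You need a convention, and here it is: the level is ωB97M-V/def2-TZVP//B3LYP-D3(BJ)/def2-SVP in the gas phase and the energies are given in electronic energy, unless something else is named; a barrier is counted from the separated molecules.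

With that settled, the calculation finds a 21.1 kcal/mol barrier in electronic energy above the separated molecules at ωB97M-V/def2-TZVP//B3LYP-D3(BJ)/def2-SVP in the gas phase. This is one saddle point, and you are about to see it quoted in several ways.

Walk through the kinds of energy one at a time. What does the zero-point energy do? At the geometry level, going from electronic energy to electronic energy with zero-point energy at B3LYP-D3(BJ)/def2-SVP in the gas phase raises the barrier, counted from the separated molecules, by 1.9 kcal/mol. Next the enthalpy: going from electronic energy to enthalpy at B3LYP-D3(BJ)/def2-SVP in the gas phase moves the barrier, counted from the separated molecules, by 0.9 kcal/mol, which counts as about the same. Then comes the free energy, where going from electronic energy to free energy (harmonic, 1 atm) at B3LYP-D3(BJ)/def2-SVP in the gas phase raises the barrier, counted from the separated molecules, by 14.8 kcal/mol. How are the low vibrational modes handled? With the other treatment, the computed value is a 36.2 kcal/mol barrier in free energy (low modes after Grimme, 1 atm) above the separated molecules at ωB97M-V/def2-TZVP//B3LYP-D3(BJ)/def2-SVP in the gas phase.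

One choice within the free energy is still open, the standard state. For dissolved species the standard state is a fixed reference concentration of each solute, in place of the fixed reference pressure used for a gas. Moving to that reference, you obtain a 34.3 kcal/mol barrier in free energy (low modes after Grimme, 1 M) above the separated molecules at ωB97M-V/def2-TZVP//B3LYP-D3(BJ)/def2-SVP in the gas phase.

Now the second question, the starting point of the count. Is there another place to count from? With the other zero, the optimised structures yield a 24.2 kcal/mol barrier in electronic energy above the complex of the two partners at ωB97M-V/def2-TZVP//B3LYP-D3(BJ)/def2-SVP in the gas phase. In free energy the same zero leads to a 27.8 kcal/mol barrier in free energy (low modes after Grimme, 1 atm) above the complex of the two partners at ωB97M-V/def2-TZVP//B3LYP-D3(BJ)/def2-SVP in the gas phase. How far apart do the two zeros lie at the geometry level? There, counted from the complex of the two partners the barrier in electronic energy at B3LYP-D3(BJ)/def2-SVP in the gas phase is 4.3 kcal/mol higher than counted from the separated molecules. Keep basis-set superposition in mind: with a double-zeta basis, partners that sit close use each other's basis functions, so the complex and the saddle point both come out a few kcal/mol too low relative to the separated molecules.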